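`[CoH:1]<-1(<-[C-]#[O+])(<-[CH:5](=[CH2:6]1)Cn1c(=O)c2ccccc2c(Cc2cc(Cl)c(Cl)cc2)n1)(<-[P:4](C)(C)C)<-[C-:3]#[O+]`

Start with the groups that sit next to the metal: a hydrogen, H1, bonded straight to cobalt, and an alkene, C5-C6, held side-on. C6 is a bare terminal methylene, while C5 carries a methylene that leads to a ring nitrogen of a phthalazinone. That ring system is a benzene ring fused to a ring with neighbouring nitrogens and a carbonyl, and it also bears a dichlorobenzyl group, whose chlorines sit on neighbouring ring carbons. Here is the step. `[CoH:1]<-1(<-[C-]#[O+])(<-[CH:5](=[CH2:6]1)Cn1c(=O)c2ccccc2c(Cc2cc(Cl)c(Cl)cc2)n1)(<-[P:4](C)(C)C)<-[C-:3]#[O+]>>[Co:1](<-[P:4](C)(C)C)(<-[C-]#[O+])([CH2:6][CH2:5]Cn1c(=O)c2c(c(Cc3cc(Cl)c(Cl)cc3)n1)cccc2)<-[C-:3]#[O+]`. As drawn, the step is an insertion of an alkene into a cobalt-hydrogen bond that gives the linear alkyl. Arrows mark ligand atoms that lend electrons to the metal, and arrows from neighbouring carbons stand together for one side-on hold. In the starting complex Co1 carries trimethylphosphine and two carbon monoxide ligands. Which atoms move? C5-H1 forms while Co1-H1 and Co1-C5 turn into an agostic contact. The origin of both geometries and energies is OrbMol v2, a neural network potential; OrbMol v2 approximates ωB97M-V/def2-TZVPD, and a small network trained at that level on like steps corrected both geometries and energies. Now compare the end of the drawing with its start: cobalt is bonded to C6, and C5 now carries the former H1 beside its methylene and the phthalazinone.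

What does the drawing leave open? At the end H1 and C5 are held by Co1 in an agostic contact, which the drawing leaves out. Where does the phosphine stand? At the start P4 stands beside H1 on Co1, and at the end it still stands beside H1. And how does the alkene lie? The alkene starts turned across the bond from Co1 to H1 and has not fully lined up at the transition state. Which spin state applies? All three points were computed as singlets. This is a single step of the cycle, from a complex taken as already formed. What about the rest of the molecule? No other reactive group of the molecule was tried. And the groups on cobalt? Forms with the ligands rearranged were not computed.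

Now walk through the shape, starting with the hydrogen you are following. At the transition state C5-H1 is 1.68 Å, in the product form 1.17 Å. In the reactant form Co1-H1 is 1.47 Å, at the saddle point 1.49 Å, in the product form 1.71 Å. Next, turn to the alkene carbons. Co1-C5 runs from 2.05 Å in the reactant form to 2.09 Å at the transition state and to 2.19 Å in the product form. C5-C6 is 1.40 Å in the reactant form, 1.41 Å at the saddle point and 1.50 Å in the product form. Co1-C6 is 2.03 Å in the transition structure and 1.95 Å in the product form. What happens on the carbonyl side? Co1-C3 comes to 1.78 Å at the saddle, against 1.81 Å in the reactant form and 1.76 Å in the product form. And what angle does the saddle point hold? At the transition state the angle C6-Co1-H1 comes to 86°.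

What does the step cost? Numbers mean gas-phase electronic energy, measured from the first minimum. The path climbs over an 11.8 kcal/mol barrier. The path started from a single initial conformer. The second minimum sits 2.9 kcal/mol above the first. The profile also holds a barrier of 8.9 kcal/mol for the way back. Zero-point energy is left out of the electronic energies, and a hydrogen moves in this step. Which carbon ends on cobalt was set by the drawing and not found by the calculation.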